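`C=C(F)/[CH:5]=[CH:4]\[CH:2]=[CH:7]/[CH3:3]>>C=C(F)[CH2:5]/[CH:4]=[CH:2]\[CH:7]=[CH2:3]`

`C=C(C(=O)OC)/[CH:5]=[CH:4]\[CH:2]=[CH:7]/[CH3:3]>>C=C(C(=O)OC)[CH2:5]/[CH:4]=[CH:2]\[CH:7]=[CH2:3]`

The two reactions shown share their class: either one, taken from left to right as drawn, is a [1,5]-sigmatropic hydrogen shift.

Same in both: an open chain of seven carbons, and the labelled stretch of it runs C5, C4, C2, C7, C3. On the left-hand side of each reaction, C3 is a methyl end bearing H3, and the chain has three carbon-carbon double bonds, one of them at its far end, between a methylene carbon and the carbon bearing the varied group. On the right-hand side, C5 bears the former H3 and C3 is a methylene end. The bond changes are the same for the fluoro member and the methoxycarbonyl member. H3-C5 forms and H3-C3 breaks. C3-C7 rises to a double bond. C2-C4 rises to a double bond. C7-C2 drops to a single bond. C4-C5 drops to a single bond. The one changed group is a fluorine atom in the fluoro member and a methoxycarbonyl group, attached through its carbonyl carbon, in the methoxycarbonyl member. On both sides of both reactions it sits on the unlabelled carbon bonded to C5: next to an atom whose bonds change, and on none of those atoms itself.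

For both members the reaction energy is taken between the reactant and the product, each at its lowest located minimum, right-hand side less left-hand side; lower means more negative or less positive, and a lower member is named only where the two differ by more than 1.0 kcal/mol; the level B3LYP-D3(BJ)/def2-SVP and the gas phase are common to the four reaction energies; the structures of reactants and products were optimised once, at B3LYP-D3(BJ)/def2-SVP, and their harmonic frequencies come from that level too; free energy is meant at 298.15 K, with each molecule as an ideal gas at 1 atm.

In electronic energy the fluoro member shows a reaction energy of 6.4 kcal/mol, the methoxycarbonyl member one of 2.8 kcal/mol; the difference comes to 3.6 kcal/mol, and the lower value belongs to the methoxycarbonyl member.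

For the reaction energy in free energy the calculation returns 5.8 kcal/mol for the fluoro member and 3.4 kcal/mol for the methoxycarbonyl member, so that the methoxycarbonyl member lies 2.4 kcal/mol lower.

Subtracting the fluoro member's reaction energy from the methoxycarbonyl member's gives the energy of a formal exchange: the methoxycarbonyl member's reaction forwards, the fluoro member's backwards.

From electronic energy to free energy, -0.6 kcal/mol is the shift of the fluoro member's reaction energy and +0.6 kcal/mol that of the methoxycarbonyl member's: the difference goes from -3.6 kcal/mol to -2.4 kcal/mol, a change of 1.2 kcal/mol.

The count for this class covers 146 pairs built from 105 reactions: signs aside, the median is 0.4 kcal/mol for a reaction energy's shift and 0.4 kcal/mol for a difference's change, and 0.8 kcal/mol bounds the change in eight pairs out of ten; a lower member is named in electronic energy in 81 pairs; in free energy that member stays lower in 66, gives way in none, and the call is too close in 15; this pair was itself counted.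

On a further pair from this class, estimate the difference in free energy by the one in electronic energy; eight times out of ten the two lie within 0.8 kcal/mol; in 66 of the 81 ranked pairs the lower member stays the same; here the difference is no steadier than a single reaction energy, whose median shift is 0.4 kcal/mol against 0.4 kcal/mol; the 0.8 kcal/mol reflects how the differences scatter, not how accurate the harmonic treatment is.

Carried over unchanged, this pair's difference would be off by 1.2 kcal/mol, outside the 0.8 kcal/mol allowed; in electronic energy as in free energy, the lower reaction energy belongs to the methoxycarbonyl member.

How often such an estimate holds was counted on some computed cases of the class; for further cases it may hold less often.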